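Which bonds have to be made and broken between the named atoms of `C/[CH:6]=[CH:4]\CC#N.C1CC1[C:5](=[O:8])[O:9][OH:1]>>C[C@H:6]1[C@@H:4](CC#N)[O:1]1.C1CC1[C:5]([OH:8])=[O:9]`?

As drawn, from left to right, this step is an epoxidation of an alkene by a peracid (the Prilezhaev reaction). Three bonds are new on the product side: C6-O1, C4-O1 and H1-O8. Two are gone: O1-O9 and O1-H1.

What are the two molecules on the left? One is a nitrile with a double bond between C6 and C4, drawn cis. C6 carries a methyl group and one hydrogen; C4 carries a cyanomethyl group and one hydrogen. The other is the peracid, a cyclopropyl group on the carbonyl carbon C5. C5 is double-bonded to O8 and single-bonded to O9, and the chain runs on from O9 through O1 to H1.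

What are the two molecules on the right? One is an epoxide whose ring consists of C6, C4 and O1, with both ring carbons drawn in a defined configuration. The other is cyclopropanecarboxylic acid, with the former H1 on O8.

Where do the atoms go, and what becomes of the bonds between them? O1 passes from O9 to the alkene carbons, and H1 passes from O1 to O8. C6-C4 drops to a single bond. O9-C5 rises to a double bond, and C5-O8 drops to a single bond.

The comparison is of electronic energies in the gas phase; the two levels differ in how the energy is computed, not in the structures: the geometries are those of B3LYP-D3(BJ)/def2-SVP; reaction energies are differences between the separate, relaxed molecules of the two sides. At M06-2X/def2-TZVP this step's reaction energy is -55.1 kcal/mol; at ωB97M-V/def2-TZVP it is -52.0 kcal/mol; that is a shift of +3.1 kcal/mol. Within the class, over 503 counted steps, the same change of level shifts the reaction energy by +3.1 kcal/mol in the median, by +2.5 kcal/mol to +3.8 kcal/mol in eight of ten; this step is among those counted and lies inside that span. Given a further step of the class, the reaction energy at ωB97M-V/def2-TZVP is estimated as the one at M06-2X/def2-TZVP plus 3.1 kcal/mol, give or take 0.7 kcal/mol, as far as that span reaches from the median; such a margin covers the move from one level to the other and says nothing of the error left at the second. On this step -55.1 kcal/mol plus 3.1 kcal/mol gives -52.0 kcal/mol, which is the value computed at ωB97M-V/def2-TZVP to the tenth.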